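What stays the same in both reactions is the reacting chain, and we draw it on the board for the cyano member: `C[C:9]([CH3:7])=[C:8](C)[CH-:5][N+:6]#[C:3]C#N>>C[C:9](=[CH2:7])/[C:8](C)=[CH:5]\[N:6]=[CH:3]\C#N`. Let us walk along it. C7 is a methyl carbon on C9, C9 is double-bonded to C8, and C8 carries C5, which bears the formal negative charge. C5 is joined to N6, which bears the formal positive charge and is triple-bonded to C3. Now the event itself: H7 leaves C7 and lands on C3, H7-C7 breaks and H7-C3 forms. Along the way C7-C9 rises to a double bond, C8-C5 rises to a double bond, C9-C8 drops to a single bond, and N6-C3 drops to a double bond.

Now the one change. The group on C3 is cyano in one member, and in the other it is phenyl: `C[C:9]([CH3:7])=[C:8](C)[CH-:5][N+:6]#[C:3]c1ccccc1`. C3 gains a bond in this step, and the varied group sits directly on it. What does that do to the barrier? Where does H7 stand between C7 and C3 at each saddle point? Where does each step end?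

We start with the energies, and Unless something else is named, barriers are counted from the reactant at its lowest located minimum and given in electronic energy, in the gas phase, at ωB97M-V/def2-TZVP//B3LYP-D3(BJ)/def2-SVP. In the calculation, from the cyano member to the phenyl member the barrier in electronic energy above the reactant at its lowest located minimum at ωB97M-V/def2-TZVP//B3LYP-D3(BJ)/def2-SVP in the gas phase goes down by 2.0 kcal/mol, from 16.6 kcal/mol to 14.6 kcal/mol.

On to the saddle points. The group sits on C3, and the bond to ask about now is H7-C3, with H7-C7 as its partner at the other end of the moving hydrogen. In the optimised structures, H7-C3 at the transition state of the cyano member, 1.44 Å, is longer than H7-C7, 1.29 Å, and H7-C7 at the transition state of the phenyl member, 1.28 Å, is shorter than H7-C3, 1.46 Å.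

A word of convention for what comes next: by bond order is meant the Wiberg bond order in the IAO basis, at B3LYP-D3(BJ)/def2-SVP. Which of the two bonds has come further in the cyano member? At the transition state of the cyano member, H7-C7 and H7-C3 are about equally far along. And in the phenyl member? H7-C7 and H7-C3 are about equally far along at the transition state of the phenyl member. Setting the members side by side, the two members are about the same in the H7-C3 distance, the H7-C7 distance, the share of its change in bond order that H7-C3 has made and the share of its change in bond order that H7-C7 has made, all at the transition state.

Where does each step end? The hydrogen now sits on C3, as in `C=C(C)/C(C)=C\N=C\C#N` for the cyano member and `C=C(C)/C(C)=C\N=C\c1ccccc1` for the phenyl member. Measuring each product against its reactant, the reaction energy in electronic energy between the reactant and the product, each at its lowest located minimum at ωB97M-V/def2-TZVP//B3LYP-D3(BJ)/def2-SVP in the gas phase for the cyano member, -24.3 kcal/mol, is higher than that for the phenyl member, -28.4 kcal/mol.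

Finally, we set a second pair of barriers beside the pair we began with: the barrier in electronic energy above the reactant at its lowest located minimum at B3LYP-D3(BJ)/def2-SVP in the gas phase for the cyano member, 13.9 kcal/mol, is higher than that for the phenyl member, 11.5 kcal/mol.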